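Here is the problem as it is set. We have the step `[H]/N=[C:6](/[CH2:9]O)[CH2:2][C:3](=O)CN>>NC[C:3](=O)[CH2:9]O.N=[C:6]=[CH2:2]`, in which one molecule gives two. We want the barrier and, at the transition state, the lengths of C9-C3, C9-C6 and C2-C3. The convention is this: barriers are counted from the reactant as the data set optimised it on its own; unless something else is named they are given in electronic energy, in the gas phase, at B3LYP-D3/TZVP. The energies are the RGD1 data set's own, at B3LYP-D3/TZVP; the set assigned the saddle point to this reaction with a trained classifier and reports no path followed from it at a DFT level; bond orders and charges are ours, at B3LYP-D3(BJ)/def2-SVP on the data set's geometries.

Let us read the drawing. In the reactant `[H]/N=[C:6](/[CH2:9]O)[CH2:2][C:3](=O)CN`, the imine carbon C6 carries two carbon substituents: the hydroxymethyl carbon C9 and the methylene carbon C2. C2 is bonded in turn to the ketone carbon C3, which carries the aminomethyl group on its other side. In the products, C9 sits on C3, giving `NC[C:3](=O)[CH2:9]O`, and the pair C2 and C6 stays with the nitrogen as `N=[C:6]=[CH2:2]`. So C9-C3 forms, C9-C6 breaks and C2-C3 breaks. C2-C6, drawn single in the reactant, rises to a double bond in the cumulated product. The four atoms C2, C3, C9 and C6 make a ring of four at the saddle point.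

What would one say from the structures alone? The forecaster reasoned that two carbon-carbon bonds are given up against one made, and that a four-centre arrangement could not give good overlap to the breaking and forming interactions at once. It reasoned that the ketone should make C3 open to attack by C9, and that the imine nitrogen could take up some of the charge left on the departing fragment. The forecaster judged the help from these groups to be slight, so it expected a barrier of the kind that goes with forbidden four-centre skeletal reorganisations. The forecaster pictured a tight four-membered geometry, so the two partial bonds at C3 should come out at similar distances. It expected C2-C3 to be strongly stretched and C9-C3 to be a touch longer still.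

Now the height. For this step the calculation gives a barrier of 86.1 kcal/mol in electronic energy at B3LYP-D3/TZVP in the gas phase (above the reactant as the data set optimised it on its own). On that number, the blind forecast of 65.0 kcal/mol for the barrier in electronic energy at B3LYP-D3/TZVP in the gas phase (above the reactant as the data set optimised it on its own) came out 21.1 kcal/mol too low. The two sides differ by a reaction energy of 29.1 kcal/mol in electronic energy at B3LYP-D3/TZVP in the gas phase (between the molecules of the two sides, each as the data set optimised it on its own). For the way back the calculation gives a reverse barrier of 57.0 kcal/mol in electronic energy at B3LYP-D3/TZVP in the gas phase (above the separate products, each as the data set optimised it on its own).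

Next, what does the four-membered ring look like? The calculated saddle point has lengths of 2.02 Å for C9-C3 and 2.38 Å for C9-C6 and 1.57 Å for C2-C3 at the transition state. For the new bond, the forecast of 2.15 Å for C9-C3 came out 0.13 Å too long, which counts as a hit. For the methylene-to-ketone bond, the forecast of 2.10 Å for C2-C3 came out 0.53 Å too long. Setting the two breaking bonds side by side, C2-C3 at the transition state, 1.57 Å, is shorter than C9-C6, 2.38 Å.

How far has each bond changed in this one picture? A word on the measures we use: charges are IAO charges and bond orders are Wiberg bond orders in the IAO basis, at B3LYP-D3(BJ)/def2-SVP on the data set's geometries. On the migrating carbon's two bonds: C9-C3 has made 50% of its change in bond order at the transition state, and C9-C6 has made 78% of its change in bond order. For the third bond, C2-C3 has made 13% of its change in bond order. The two comparisons the calculation allows with that bond are these: C9-C3 is further along than C2-C3 at the transition state, and at the transition state, C2-C3 is less advanced than C9-C6. The unevenness is expressed in the calculation as a synchronicity of 0.64 at the transition state. On the position overall, the three forming and breaking bonds have made 47% of their change in bond order on average at the transition state, and this is a central transition state. The bond that is to become double shows a C2-C6 bond order of 1.11 at the transition state.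

Where does the charge sit in the ring? On the migrating carbon and the imine carbon, the calculation gives a charge of -0.16 e on C9 and a charge of 0.33 e on C6. On the other two ring atoms it gives a charge of -0.32 e on C2 and a charge of 0.28 e on C3.

The answer: a barrier of 86.1 kcal/mol in electronic energy at B3LYP-D3/TZVP in the gas phase (above the reactant as the data set optimised it on its own); C9-C3 at 2.02 Å and C9-C6 at 2.38 Å and C2-C3 at 1.57 Å at the transition state.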